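Two trifluoromethyl groups and one para-bromophenyl group are the substituents on the bicyclic reactant in this step: `FC(F)(F)[C:5]1=[C:1](C(F)(F)F)[C@:2]2(c3ccc(Br)cc3)O[C@H:7]1[CH:8]=[CH:4]2>>FC(F)(F)[c:5]1[c:1](C(F)(F)F)[c:2](-c2ccc(Br)cc2)o[cH:7]1.[CH:4]#[CH:8]`. The step drawn here, read from left to right, is a retro-Diels-Alder loss of an alkyne from a 7-oxanorbornadiene to a furan.

In the reactant, C2 and C7 are the two bridgeheads, and a single oxygen atom spans them. Two two-carbon bridges also link them. One runs through C1 and C5, which are joined by a double bond, and each of these carbons carries a trifluoromethyl group. The other runs through C4 and C8, also joined by a double bond, and each of these carbons carries one hydrogen. Each two-carbon bridge closes a five-membered ring with the oxygen and the two bridgeheads.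

The bridgeheads differ. C2, bonded to C1 and C4, carries the para-bromophenyl group and has no hydrogen. C7, bonded to C5 and C8, carries a hydrogen. The two bonds that break therefore differ at one end: C2-C4 starts from the carbon bearing the aryl group, and C7-C8 starts from the carbon bearing hydrogen. At their other ends, C4 and C8 are alike, each with its single hydrogen.

Two carbon-carbon single bonds break in this step, C2-C4 and C7-C8, and each bridgehead gives up one carbon neighbour. C4 and C8 end up as acetylene, with C8-C4 now a triple bond and a hydrogen still on each carbon. Both carbon-oxygen bonds stay in place. In the five-membered ring that remains, C2-C1 rises to a double bond, C5-C7 rises to a double bond, and C1-C5 drops to a single bond. That ring is now the furan, and each substituent stays on the carbon that held it in the reactant.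

B3LYP-D3(BJ)/def2-SVP, gas phase, for energies, geometries and harmonic frequencies alike; in this class one molecule passes through the saddle point, and both barriers count from the reactant at its lowest located minimum. Added here is the change in zero-point energy, the energy that a molecule's vibrations keep even at absolute zero. This reaction's barrier: 33.9 kcal/mol in electronic energy, 31.0 kcal/mol with zero-point energy; the correction is -2.9 kcal/mol. Four in five of 196 counted reactions of the class show a correction from -3.4 kcal/mol to -2.3 kcal/mol, median -2.9 kcal/mol. A margin of 0.6 kcal/mol around the electronic barrier less 2.9 kcal/mol took in at least four in five of these reactions: keep it for a further reaction. For this reaction the median correction gives 31.0 kcal/mol, the computed barrier 31.0 kcal/mol: a gap of 0.0 kcal/mol, inside the margin.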